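I start where the forecaster started. On seeing the two molecules, the forecaster thought of a dipole closing onto a triple bond in a single event. I lay out what is drawn before I go on. One molecule is `[N-:3]=[N+:7]=[CH:4]c1ccccc1`, the other is `[CH:2]#[C:6]C(F)(F)F`, and the ring they make is `FC(F)(F)[C:6]1=[CH:2][C@@H:4](c2ccccc2)[N:7]=[N:3]1`. For the names, partner A is `[N-:3]=[N+:7]=[CH:4]c1ccccc1`, which bears N3, C4 and N7, and partner B is `[CH:2]#[C:6]C(F)(F)F`, which bears C2 and C6. C4 carries the phenyl group. C6 carries the trifluoromethyl group, and C2 carries only a hydrogen. C4-C2 forms and N3-C6 forms, so a five-membered ring closes.

Now the reasoning toward the geometry. The forecaster reasoned that the phenyl group should push up the filled orbital of the dipole and make its carbon end a strong nucleophile. It reasoned that the trifluoromethyl group should pull down the empty orbital of the alkyne and put its main weight on the terminal carbon. The contact between these two carbons was expected to be fairly short at the saddle point. The nitrogen end was thought to be the poorer nucleophile, and its contact with the substituted carbon was expected to stay clearly longer.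

Then the height. The forecaster judged the two to be a good polar pair, so the climb should come out toward the bottom of the range it had in mind for such pairs. The forecaster pictured both new contacts as still long next to their final lengths, and the saddle point should therefore lie early on the path.

I turn to the calculation and take the geometry as my opening question. How close are the two carbons? The optimised saddle point has a C4-C2 distance of 2.24 Å at the transition state. The forecast of 2.22 Å for C4-C2 came out 0.02 Å too short, which counts as a hit. I commit to that and go to the nitrogen end, where the same structure has an N3-C6 distance of 2.33 Å. For this contact, the forecast of 2.62 Å for N3-C6 came out 0.29 Å too long. At the far end I find a C4-C2 distance of 1.50 Å at the product end of the path and an N3-C6 distance of 1.43 Å.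

Next I ask about the energy, and I fix the convention: unless something else is named, an energy here is an electronic energy at ωB97M-V/def2-TZVP on geometries from B3LYP-D3(BJ)/def2-SVP in the gas phase, and a barrier is counted from the separated molecules. The ring closure comes with a reaction energy of -57.3 kcal/mol in electronic energy between the separate, relaxed molecules of the two sides at ωB97M-V/def2-TZVP//B3LYP-D3(BJ)/def2-SVP in the gas phase. How high is the climb? The answer is a barrier in electronic energy above the separated molecules at ωB97M-V/def2-TZVP//B3LYP-D3(BJ)/def2-SVP in the gas phase that comes to 11.2 kcal/mol. On the height, the blind forecast of 11.0 kcal/mol for the barrier in electronic energy above the separated molecules at ωB97M-V/def2-TZVP//B3LYP-D3(BJ)/def2-SVP in the gas phase came out 0.2 kcal/mol too low, which counts as a hit.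

One question is left: where on the path does the saddle point stand? I need a measure for that, and the bond orders are of Wiberg's kind, in the IAO basis and the charges are IAO charges, at B3LYP-D3(BJ)/def2-SVP. By that measure, C4-C2 stands at 29% of its change in bond order at the transition state, and N3-C6 stands at 21% of its change in bond order. I also note that on average the two forming bonds stand at 25% of their change in bond order. As to the position, the blind forecast that the transition state would be early holds: this is an early transition state.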